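How high is the barrier for `N#CC[C:2]#[N+:8][S-:6].CO/[CH:5]=[CH:1]/C=O>>CO[C@@H:5]1[C:2](CC#N)=[N:8][S:6][C@H:1]1C=O`, and how far does that number differ from one environment to another?

Start with what has to be made: C2-C5 forms and S6-C1 forms, two new bonds in this step. Nothing has to be broken outright: C2-N8 drops to a double bond and C5-C1 drops to a single bond.

Now look at where those atoms sit. The partner `N#CC[C:2]#[N+:8][S-:6]` is a chain: a cyanomethyl group stands on C2, C2 is triply bonded to N8, and N8 is bonded to S6. As drawn, N8 carries a positive formal charge and S6 a negative one. The other partner, `CO/[CH:5]=[CH:1]/C=O`, has a carbon-carbon double bond between C5 and C1. C5 carries the methoxy group and C1 carries the formyl group.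

Pair up the ends. C2 goes to C5, and S6 goes to C1. The sulfur therefore ends up on the carbon that bears the formyl group, and C2 on the carbon that bears the methoxy group. A chain of three atoms adds across a unit of two atoms, so a five-membered ring closes.

Read round the product `CO[C@@H:5]1[C:2](CC#N)=[N:8][S:6][C@H:1]1C=O`: C5 is bonded to C2, C2 to N8 by a double bond, N8 to S6, S6 to C1, and C1 back to C5. C2 keeps the cyanomethyl group, C5 the methoxy group and C1 the formyl group. C5 and C1 each carry one hydrogen, have four single bonds and are drawn as stereocentres. The product is drawn with no formal charge. The cyano group, the methoxy group and the formyl group come through the step as drawn.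

That is the whole bond change of this step, and the barrier is the next thing to ask about.

Energies are electronic, at B3LYP-D3(BJ)/def2-SVP; the barrier is counted from the complex of the two partners; each number in a solvent rests on single points at the gas-phase geometries and is set against the gas phase; 0.5 kcal/mol or less counts as about the same. For this step the calculation finds a barrier of 14.6 kcal/mol in the gas phase. With the conductor-like model, acetonitrile lowers the barrier by 0.8 kcal/mol; toluene lowers it by 0.4 kcal/mol: the second counts as about the same as in the gas phase. With SMD, acetonitrile lowers the barrier by 0.7 kcal/mol; toluene leaves it unchanged to the tenth of a kcal/mol: the second counts as about the same as in the gas phase. Which of the two continuum models is used, the conductor-like one or SMD, moves the barrier by no more than 0.5 kcal/mol for either solvent. Charges are IAO charges. The labelled atoms are C2, N8 and S6 of the chain and C5 and C1 of the double bond as drawn, and at them C2-C5 forms, S6-C1 forms, C2-N8 drops to a double bond and C5-C1 drops to a single bond. At the transition state the labelled atoms bear about as much charge, signs aside, as at the reactant end of the path: within 0.10 e. In every 100 of the 8,461 steps computed alike whose labelled atoms bear about as much charge, signs aside, at the transition state, within 0.10 e, acetonitrile in the conductor-like model lowers the barrier in 54, raises it in 13 and leaves it about the same in 33: this step belongs to the 54 with the lower barrier; in SMD acetonitrile lowers this step's barrier.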